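How does the step `CC(=O)OC[C@@H]1C(C)(C)[C@@H:5]2[N:8]=[N:1][C@H:4]1[CH:2]=[N:6]2>>CC(=O)OC[C@@H]1C(C)(C)[CH:5]=[N:6][CH:2]=[CH:4]1.[N:1]#[N:8]` run along its path, where does its transition state lie, and how high is its barrier?

C5 carries one hydrogen and is bonded to N8 of the bridge, to N6 of the imine and to the ring carbon with the two methyl groups. C4 carries one hydrogen and is bonded to N1 of the bridge, to the imine carbon C2 and to the ring carbon bearing the acetoxymethyl group. N1 and N8 are joined by a double bond, and so are C2 and N6. Two bonds break: C4-N1 and N8-C5. In the drawn products N1-N8 rises to a triple bond, C4-C2 rises to a double bond, C5-N6 rises to a double bond, and N6-C2 drops to a single bond. The step drawn here, read from left to right, is a retro-Diels-Alder loss of dinitrogen from the bicyclic adduct of an azine and an alkene.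

The forecaster reasoned that nothing had to form between the fragments, so the path should run in one stage through a single transition state. The forecaster expected N8-C5 to run ahead, with C4-N1 lagging somewhat. It reasoned that stretching N8-C5 would relieve the press of the two methyl groups on the bridge and that the lone pair on N6 would support C5. The forecaster argued that departing dinitrogen and the new ring conjugation would make the step strongly exothermic, so the transition state should sit early. The product's conjugation and the relief around C5 should lower the barrier somewhat against an unsubstituted case.

Energies are given in electronic energy at B3LYP-D3(BJ)/def2-SVP in the gas phase, unless something else is named, and a barrier is counted from the minimum at the reactant end of the path. Throughout, by bond order is meant the Wiberg bond order in the IAO basis, by charge the IAO charge. Take the two breaking bonds, C4-N1 and N8-C5, on the climb: 1% into the stretch of the path in which the bonds change, the electronic energy at B3LYP-D3(BJ)/def2-SVP in the gas phase stands at 1.2 kcal/mol above the minimum at the reactant end of the path; C4-N1 is 1.57 Å long (bond order 0.88), N8-C5 is 1.55 Å long (0.89).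

Where does the transition state lie? The transition state lies at 27% of the stretch of the path in which the bonds change. For C4-N1 and N8-C5 at this saddle point, 27% into the stretch of the path in which the bonds change, the electronic energy at B3LYP-D3(BJ)/def2-SVP in the gas phase stands at 8.3 kcal/mol above the minimum at the reactant end of the path; C4-N1 is 1.87 Å long (bond order 0.55), N8-C5 is 1.80 Å long (0.59).

Do C4-N1 and N8-C5 change together or one after the other? At the transition state, C4-N1 and N8-C5 are about equally far along. The blind forecast that N8-C5 would change before C4-N1 along the path stays open: the calculation does not settle it. On the shape of the path, the forecast that the path would run in one stage holds: along the path the bonds change in one stage. As for the place of the saddle point, the forecast that the transition state would be early holds: judged by how far the bond changes have come, the transition state is early.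

How high is the barrier? The calculation gives an 11.7 kcal/mol barrier in electronic energy above the minimum at the reactant end of the path at ωB97M-V/def2-TZVP//B3LYP-D3(BJ)/def2-SVP in the gas phase. Beside it stands an 8.3 kcal/mol barrier in electronic energy above the minimum at the reactant end of the path at B3LYP-D3(BJ)/def2-SVP in the gas phase. The blind forecast of 31.0 kcal/mol for the barrier in electronic energy above the minimum at the reactant end of the path at B3LYP-D3(BJ)/def2-SVP in the gas phase was 22.7 kcal/mol too high.

At 27% of the stretch of the path in which the bonds change the path is not yet at its end: the energy there lies 41.0 kcal/mol above the minimum at the product end of the path. The step has a -32.7 kcal/mol reaction energy in electronic energy between the minima at the two ends of the path at B3LYP-D3(BJ)/def2-SVP in the gas phase.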